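`[H]/[N:2]=[C:6](/[C:7](C)=[C:8]=[O:5])[CH:1]=C`

I start with the bonds. C1-C8 forms. C6-C1 breaks. Those are the only two that are made or lost as drawn.

The reactant is `[H]/[N:2]=[C:6](/[C:7](C)=[C:8]=[O:5])[CH:1]=C`. C6 carries three things: the imine nitrogen N2, the vinyl carbon C1, and C7. C7 bears a methyl group and is the substituted carbon of a ketene, joined on to C8 and then O5. The product is `C=[CH:1][C:8](=[O:5])[C:7](C)=[C:6]=[NH:2]`. Now the vinyl group hangs on C8, C8 is a ketone carbon, and C6 sits in the middle of a cumulated chain between C7 and N2. So the vinyl group has moved from C6 to C8, across C7.

I check the rest of the skeleton. C7-C8 drops to a single bond. C6-C7 rises to a double bond. The atoms that take part are C1, C6, C7 and C8. At the transition state the reacting atoms form a ring of four atoms.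

My questions. Where on the path does the transition state lie? How high is it? How do the two bonds at C1 stand at each point I look at? Does the path run in a single stage?

I need two conventions. Bond orders are Wiberg bond orders in the IAO basis. For the energies, what follows is electronic energy at B3LYP-D3(BJ)/def2-SVP in the gas phase wherever nothing else is named, with each barrier counted from the minimum at the reactant end of the path.

I walk from the reactant end. I look at C1 and its two partners, C6 and C8. In the calculation, at 25% of the stretch of the path in which the bonds change the electronic energy at B3LYP-D3(BJ)/def2-SVP in the gas phase is 27.4 kcal/mol above the minimum at the reactant end of the path, with C1-C8 at 2.04 Å (bond order 0.20), C6-C1 at 1.57 Å (0.90).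

Next I want the place where each of the two bonds is midway through its change. For the new bond, C1-C8 reaches half of its change at 46% of the stretch of the path in which the bonds change. For the old bond, C6-C1 reaches half of its change at 55% of that stretch.

Now the top. I ask where it lies, and the transition state comes at 54% of that stretch. I look at C1 again, held between its two partners: at 54% of the stretch of the path in which the bonds change the electronic energy at B3LYP-D3(BJ)/def2-SVP in the gas phase is 45.7 kcal/mol above the minimum at the reactant end of the path, with C1-C8 at 1.72 Å (bond order 0.64), C6-C1 at 1.81 Å (0.54). As for its character, judged by how far the bond changes have come, the transition state is central. As for the shape of the whole route, the path has a single stage.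

How high is that as a barrier? The path's own level yields a barrier in electronic energy above the minimum at the reactant end of the path at B3LYP-D3(BJ)/def2-SVP in the gas phase that comes to 45.7 kcal/mol. The single-point energy on the same geometries yields a barrier in electronic energy above the minimum at the reactant end of the path at ωB97M-V/def2-TZVP//B3LYP-D3(BJ)/def2-SVP in the gas phase that comes to 51.0 kcal/mol.

I go on to the product end. The thing to look at now is the distance from C1 to the carbon it has left, and the bond to its new carbon. Close to the end of the stretch, at 98% of the stretch of the path in which the bonds change the electronic energy at B3LYP-D3(BJ)/def2-SVP in the gas phase is 17.8 kcal/mol above the minimum at the reactant end of the path, with C1-C8 at 1.52 Å (bond order 0.94), C6-C1 at 2.38 Å (0.04).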